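Take the drawing first, and look at what sits on and next to the reacting atoms: `[H]/N=C\[N+:9]([C:4](=[CH2:5])[CH2-:1])=[CH2:8]>>[CH2:5]=[C:4]=[CH2:1].[H]/N=C\[N:9]=[CH2:8]`. The steps of one class all share one pattern of changing bonds between the same elements; in this step a carbon-nitrogen bond breaks and a carbon-carbon single bond becomes a double bond; the members are steps that start from one molecule, taken from a public data set and computed anew. In the steps of one class the same bonds change and the same ones share an atom; the members have at most 10 non-hydrogen atoms.

So what do you have on the left? One molecule, carrying two formal charges. N9 bears the positive charge and holds three groups. One is C8, a methylene end joined to N9 by a double bond. The second is an imine group, whose carbon is bonded to N9 and whose nitrogen bears a hydrogen. The third is C4, the central carbon of a three-carbon unit. C4 holds C5, a methylene end, by a double bond, and C1 by a single bond. C1 is a methylene end too, and it bears the negative charge.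

What changes in the drawing? The C4-N9 bond breaks, and C1-C4 rises to a double bond. One molecule becomes two, and both are neutral. The three carbons now stand as allene, in which C4 bears double bonds to both C1 and C5. In the other product, N9 is neutral and has two neighbours, C8 and the imine carbon.

The two barriers are taken from the minimum at the reactant end of the path; one level serves throughout, B3LYP-D3(BJ)/def2-SVP in the gas phase, for geometries and harmonic frequencies too; in this class one molecule passes through the saddle point. To the electronic barrier is added the change in zero-point energy, the energy that a molecule's vibrations keep even at absolute zero. This step's barrier: 12.5 kcal/mol in electronic energy, 11.2 kcal/mol with zero-point energy; the correction is -1.3 kcal/mol. 74 steps counted for the class: a median correction of -1.1 kcal/mol, four in five between -1.4 kcal/mol and -0.7 kcal/mol; this step's correction lies inside that range. An estimate for a further step of the class: its electronic barrier with 1.1 kcal/mol taken off, give or take 0.4 kcal/mol; at least four counted steps in five bear that out. Here: 11.4 kcal/mol with the median correction, 11.2 kcal/mol by the calculation: 0.2 kcal/mol apart, inside the margin.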